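How high is the barrier when this ring opens, and where on the path does the transition state lie?

Let us start with the drawing, and take our time over it: `C[C@H:9]1[C:6](=O)[CH:3]=[C:2]1CC#N>>C/[CH:9]=[C:2](/CC#N)[CH:3]=[C:6]=O`. The ring on the left has four atoms, all of them carbon. Go round it by the labels. C9 carries a methyl group and one hydrogen, and it is a stereocentre. C6 carries the carbonyl oxygen. C3 carries one hydrogen and is joined to C2 by the ring double bond. C2 carries a methylene group, and that methylene bears the cyano group. C9 closes the ring, with C6 and C2 as its neighbours.

Now the right-hand side. C6 and C9 are no longer joined, so the ring is gone, and the four former ring carbons form a chain in the order C9, C2, C3, C6, with the oxygen on the end of it. C6-C9 breaks. C2-C9 rises to a double bond, C3-C2 drops to a single bond, and C6-C3 rises to a double bond. C6 now has two double bonds, one to oxygen and one to C3. The methyl group stays on C9, and the methylene with its cyano group stays on C2.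

The step drawn here, read from left to right, is an electrocyclic ring opening of a cyclobutenone to a vinylketene. The path runs in one stage.

Now the conventions for the numbers: the level is B3LYP-D3(BJ)/def2-SVP in the gas phase, the energies are given in electronic energy and a barrier is counted from the minimum at the reactant end of the path, unless something else is named. The bond orders are of Wiberg's kind, in the IAO basis.

The bond to keep your eye on is C6-C9, the one that has to break. 4% into the stretch of the path in which the bonds change, the electronic energy at B3LYP-D3(BJ)/def2-SVP in the gas phase stands at 10.7 kcal/mol above the minimum at the reactant end of the path; C6-C9 is 1.67 Å long (bond order 0.84).

Where on the way does C6-C9 pass the middle of its change? C6-C9 reaches half of its change at 47% of the stretch of the path in which the bonds change.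

Where does the transition state lie? The transition state comes at 53% of that stretch.

How high does it stand? The calculation arrives at a barrier of 28.7 kcal/mol above the minimum at the reactant end of the path, in electronic energy at B3LYP-D3(BJ)/def2-SVP in the gas phase, and beside it stands a barrier of 31.8 kcal/mol above the minimum at the reactant end of the path, in electronic energy at ωB97M-V/def2-TZVP//B3LYP-D3(BJ)/def2-SVP in the gas phase.

How far has the breaking bond gone at that saddle point? At the transition state the breaking bond stands at 58% of its change in bond order; under 40% counts as early and over 60% as late, so it is central; the per cent of the stretch measures something else, the place on the way.

Stay with C6-C9 and move on along the path. 76% into the stretch of the path in which the bonds change, the electronic energy at B3LYP-D3(BJ)/def2-SVP in the gas phase stands at 23.7 kcal/mol above the minimum at the reactant end of the path; C6-C9 is 2.33 Å long (bond order 0.20).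

At 76% of that stretch the path is not yet at its end: the energy there lies 26.9 kcal/mol above the minimum at the product end of the path. The step has a reaction energy that comes to -3.2 kcal/mol between the minima at the two ends of the path, in electronic energy at B3LYP-D3(BJ)/def2-SVP in the gas phase.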